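Look at the drawing with me before we touch any number. Here is the step: `[N-:5]=[N+:3]=[O:7].Brc1ccc([C:2]#[CH:9])cc1>>Brc1ccc(-[c:2]2[o:7][n:3][n:5][cH:9]2)cc1`. Which groups sit on the reacting atoms? On the alkyne, C2 carries the benzene ring with the bromine on it, and C9 carries one hydrogen. In the three-atom molecule, O7 and N5 are the two ends, and N3 stands between them. What has to happen? O7-C2 forms and N5-C9 forms, so a ring of C2, O7, N3, N5 and C9 closes, five atoms as drawn in the product. As drawn, from left to right, this step is a 1,3-dipolar cycloaddition of nitrous oxide to an alkyne.

You find the saddle point and the minima on both sides optimised at B3LYP-D3(BJ)/def2-SVP, and each of the other levels is a single point on those geometries. How high is the barrier at each level? And what does each change of level do to it? The setting, unless another is named: electronic energy, B3LYP-D3(BJ)/def2-SVP, the gas phase, with a barrier measured from the separated molecules.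

Begin with the levels that keep the basis set of the geometry's own level. Set against B3LYP-D3(BJ)/def2-SVP, PBE0-D3(BJ)/def2-SVP//B3LYP-D3(BJ)/def2-SVP moves the barrier, counted from the separated molecules, by 0.5 kcal/mol: the two values count as about the same; both barriers are in electronic energy in the gas phase. And the next one? Set against B3LYP-D3(BJ)/def2-SVP, ωB97X-D/def2-SVP//B3LYP-D3(BJ)/def2-SVP raises the barrier, counted from the separated molecules, by 4.9 kcal/mol; both barriers are in electronic energy in the gas phase.

Now take the other basis set. Set against B3LYP-D3(BJ)/def2-SVP, B3LYP-D3(BJ)/def2-TZVP//B3LYP-D3(BJ)/def2-SVP raises the barrier, counted from the separated molecules, by 3.3 kcal/mol; both barriers are in electronic energy in the gas phase. Then you change the method as well. Set against B3LYP-D3(BJ)/def2-SVP, M06-2X/def2-TZVP//B3LYP-D3(BJ)/def2-SVP raises the barrier, counted from the separated molecules, by 8.9 kcal/mol; both barriers are in electronic energy in the gas phase. One level remains. Set against B3LYP-D3(BJ)/def2-SVP, ωB97M-V/def2-TZVP//B3LYP-D3(BJ)/def2-SVP raises the barrier, counted from the separated molecules, by 5.9 kcal/mol; both barriers are in electronic energy in the gas phase.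

So what are the barriers themselves? Keep the same order of levels. The calculation starts from a 23.2 kcal/mol barrier at B3LYP-D3(BJ)/def2-SVP in the gas phase, in electronic energy, above the separated molecules. Next comes a 23.7 kcal/mol barrier at PBE0-D3(BJ)/def2-SVP//B3LYP-D3(BJ)/def2-SVP in the gas phase, in electronic energy, above the separated molecules. Then you meet a 28.1 kcal/mol barrier at ωB97X-D/def2-SVP//B3LYP-D3(BJ)/def2-SVP in the gas phase, in electronic energy, above the separated molecules. On the other basis set, the values begin with a 26.5 kcal/mol barrier at B3LYP-D3(BJ)/def2-TZVP//B3LYP-D3(BJ)/def2-SVP in the gas phase, in electronic energy, above the separated molecules. After that stands a 32.1 kcal/mol barrier at M06-2X/def2-TZVP//B3LYP-D3(BJ)/def2-SVP in the gas phase, in electronic energy, above the separated molecules. The series closes with a 29.1 kcal/mol barrier at ωB97M-V/def2-TZVP//B3LYP-D3(BJ)/def2-SVP in the gas phase, in electronic energy, above the separated molecules.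

What about the two ends of the step, the separate reactants and the product? Again in the same order, you start with a reaction energy of -45.7 kcal/mol at B3LYP-D3(BJ)/def2-SVP in the gas phase, in electronic energy, between the separate, relaxed molecules of the two sides. Next comes a reaction energy of -51.6 kcal/mol at PBE0-D3(BJ)/def2-SVP//B3LYP-D3(BJ)/def2-SVP in the gas phase, in electronic energy, between the separate, relaxed molecules of the two sides. Then you have a reaction energy of -48.8 kcal/mol at ωB97X-D/def2-SVP//B3LYP-D3(BJ)/def2-SVP in the gas phase, in electronic energy, between the separate, relaxed molecules of the two sides. The other basis set brings a reaction energy of -40.0 kcal/mol at B3LYP-D3(BJ)/def2-TZVP//B3LYP-D3(BJ)/def2-SVP in the gas phase, in electronic energy, between the separate, relaxed molecules of the two sides. After it stands a reaction energy of -42.9 kcal/mol at M06-2X/def2-TZVP//B3LYP-D3(BJ)/def2-SVP in the gas phase, in electronic energy, between the separate, relaxed molecules of the two sides. The series closes with a reaction energy of -46.0 kcal/mol at ωB97M-V/def2-TZVP//B3LYP-D3(BJ)/def2-SVP in the gas phase, in electronic energy, between the separate, relaxed molecules of the two sides.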